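Start with the drawing: `C[N+:3]([CH-:2][C:5](C1CCC1)=[CH2:9])=[CH2:4]>>C[N:3]1[CH:2]=[C:5](C2CCC2)[CH2:9][CH2:4]1`. On the left stands one open chain with a charge at each of two neighbouring atoms. N3 carries a methyl group and a positive charge, and it is double-bonded to C4, a methylene end with nothing else on it. On its other side N3 is joined to C2, a carbon with one hydrogen and a negative charge. C2 is joined to C5, which carries a cyclobutyl group and is double-bonded to C9, a second methylene end. The two carbons that have to meet are C4 and C9, at opposite ends of the chain. The methyl group sits on the nitrogen next to C4, and the cyclobutyl group sits on the carbon next to C9. In the reaction C4-C9 forms between the two methylene ends. N3-C4 drops to a single bond, C5-C9 drops to a single bond, and C2-C5 rises to a double bond. The product is a neutral molecule with a new ring of five atoms, one of them nitrogen. 49 reactions that we have computed ourselves make up a card (the numbers of one class's reactions, counted together) of this reaction's class: each is, as drawn, a 1,5-electrocyclisation of a C-vinyl azomethine ylide; these reactions all start from an N-methyl azomethine ylide with a CH2 end and a 1-substituted vinyl group on its other carbon, or an azomethine ylide with a CH2 end and a prop-1-en-2-yl group on its other carbon and a carbon group on nitrogen. Measured from the minimum at the reactant end of the path, every barrier here is an electronic energy at ωB97M-V/def2-TZVP//B3LYP-D3(BJ)/def2-SVP in the gas phase. 8.8 kcal/mol is the card's median barrier, and 7.5 kcal/mol to 10.5 kcal/mol holds eight of ten of its barriers. The card's test on itself: each member is left out in turn and given the median of the others; the mean absolute error is 1.0 kcal/mol, and 88% of the estimates lie within two kcal/mol. The estimate for this reaction is 8.8 kcal/mol: the median of the members beside it. 10.2 kcal/mol is the barrier from this reaction's own calculation. This reaction's barrier falls inside the span of eight of ten of the card's barriers. The estimate is 1.4 kcal/mol too low; this miss is larger than the card's mean error, 1.0 kcal/mol. At the saddle point, in eight of ten of the card's reactions C4-C9 measures between 2.43 Å and 2.54 Å; the card's estimate is 2.50 Å, the calculated length 2.48 Å.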